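`[CH2:2]=[S+:6][O-:4].FC(F)(F)[C:3]#[CH:5]`

As drawn, a trifluoromethyl group sits on C3 of the alkyne, one hydrogen on C5, and two hydrogens on C2 of the sulfine: `[CH2:2]=[S+:6][O-:4].FC(F)(F)[C:3]#[CH:5]>>FC(F)(F)[C:3]1=[CH:5][O:4][S:6][CH2:2]1`. As drawn, from left to right, this step is a 1,3-dipolar cycloaddition of a sulfine (a thiocarbonyl oxide) to an alkyne. The sulfine `[CH2:2]=[S+:6][O-:4]` is a chain of C2, S6 and O4, with a double bond between C2 and S6, a formal plus charge on S6 and a formal minus charge on O4. The alkyne `[CH:5]#[C:3]C(F)(F)F` is a terminal one, with its triple bond between C3 and C5. The product `FC(F)(F)[C:3]1=[CH:5][O:4][S:6][CH2:2]1` is one neutral molecule with a five-membered ring that holds sulfur and oxygen side by side. Two bonds form. C2-C3 joins the methylene carbon to the alkyne carbon that bears the trifluoromethyl group, and O4-C5 joins the oxygen to the alkyne carbon that bears the hydrogen. C2-S6 drops to a single bond, and the triple bond C3-C5 drops to a double bond. Both formal charges are gone on the product side. Energies, geometries and harmonic frequencies alike come from B3LYP-D3(BJ)/def2-SVP, gas phase; in this class two molecules become one; the two reaction energies told here are taken between the separate, relaxed molecules of the two sides, as the product side's energy less the reactant side's; 298.15 K, every species an ideal gas at 1 atm. For this step the calculation gives a reaction energy of -73.8 kcal/mol in electronic energy and of -57.0 kcal/mol in free energy: its correction is +16.8 kcal/mol. The entropy term alone comes to +12.8 kcal/mol: the product is one molecule where two moved and turned freely, and that motion is now vibration; the rest of the correction, +4.0 kcal/mol, is zero-point energy and thermal enthalpy. Taking every class together, over 22,021 computed steps in which two molecules become one, none larger than 28 non-hydrogen atoms, the median of the corrections is +18.1 kcal/mol and four in five fall between +16.1 kcal/mol and +19.7 kcal/mol; so a step of no known class is estimated by its electronic reaction energy plus 18.1 kcal/mol, with 2.0 kcal/mol as the margin. That count is mostly of cycloadditions, though, and a whole class of any kind can lie outside its margin, often at about 15 kcal/mol. Narrowed to this class (679 counted steps) the median correction is +17.8 kcal/mol and four in five fall between +16.3 kcal/mol and +19.2 kcal/mol; this step's own correction lies inside that range. The class's rule gives a further step's reaction energy in free energy as its electronic reaction energy plus 17.8 kcal/mol, give or take 1.5 kcal/mol, as far as that range reaches from the median; what the margin covers is the correction's spread, not the error of a reaction energy. On this step the coarser rule gives -55.7 kcal/mol against -57.0 kcal/mol computed: 1.3 kcal/mol apart, inside the coarser rule's margin of 2.0 kcal/mol. By the class's median, -73.8 kcal/mol plus 17.8 kcal/mol, the estimate for this step is -56.0 kcal/mol: a gap of 1.0 kcal/mol to the computed -57.0 kcal/mol, inside the class's margin of 1.5 kcal/mol; of the two the class's rule lands nearer. A basis as small as def2-SVP describes oxidised sulfur poorly. B3LYP-D3(BJ)/def2-SVP puts this step's electronic reaction energy too low: on the same geometries ωB97M-V/def2-TZVP gives -60.1 kcal/mol.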